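Of the four ways in which two small molecules can close one ring, which has the lowest barrier?

The two molecules are `CCC(=O)[N-:3][N+:1](C)=[CH2:7]` and `COC(=O)[CH:2]=[CH2:9]`. In the first, N3 carries the propanoyl group and the formal negative charge, while N1 carries the methyl group, the formal positive charge and the double bond to C7. In the second, C2 carries the methoxycarbonyl group and a double bond to the methylene end C9.

Which atoms can join? One orientation is drawn as `CCC(=O)[N-:3][N+:1](C)=[CH2:7].COC(=O)[CH:2]=[CH2:9]>>CCC(=O)[N:3]1[N:1](C)[CH2:7][CH2:9][C@@H:2]1C(=O)OC`. Here C7-C9 forms and N3-C2 forms, and the substituted carbon C2 ends up bonded to nitrogen. The other orientation is drawn as `CCC(=O)[N-:3][N+:1](C)=[CH2:7].COC(=O)[CH:2]=[CH2:9]>>CCC(=O)[N:3]1[N:1](C)[CH2:7][C@H:2](C(=O)OC)[CH2:9]1`. Here C7-C2 forms and N3-C9 forms, and C2 ends up between C7 and C9. In both orientations C7-N1 drops to a single bond, and so does C2-C9.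

Each orientation comes in two shapes. In an endo path the methoxycarbonyl group on the alkene points to the side of the dipole's middle atom; in an exo path it points away from it. The four paths therefore go by four names: exo and endo substituted carbon at nitrogen, exo and endo substituted carbon at carbon. Does the shape separate their barriers, or the orientation?

How far have the new bonds come at each transition state? Here bond orders are Wiberg bond orders in the IAO basis and charges are IAO charges, at B3LYP-D3(BJ)/def2-SVP. On average the two forming bonds stand at 30% of their change in bond order at the transition state of the exo substituted carbon at nitrogen path, and on average the two forming bonds stand at 31% of their change in bond order at the transition state of the endo substituted carbon at nitrogen path. On average the two forming bonds stand at 29% of their change in bond order at the transition state of the exo substituted carbon at carbon path, and on average the two forming bonds stand at 29% of their change in bond order at the transition state of the endo substituted carbon at carbon path. The transition state is early in all four paths.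

How high does each transition state stand? Here the level is ωB97M-V/def2-TZVP//B3LYP-D3(BJ)/def2-SVP in the gas phase, energies are told in electronic energy and a barrier is measured from the separated molecules, save where something else is named. Taking the exo pair, the calculation arrives at a 6.8 kcal/mol barrier in electronic energy above the separated molecules at ωB97M-V/def2-TZVP//B3LYP-D3(BJ)/def2-SVP in the gas phase on the exo substituted carbon at nitrogen path. Beside it stands a 6.3 kcal/mol barrier in electronic energy above the separated molecules at ωB97M-V/def2-TZVP//B3LYP-D3(BJ)/def2-SVP in the gas phase on the exo substituted carbon at carbon path. The endo pair begins with a 4.8 kcal/mol barrier in electronic energy above the separated molecules at ωB97M-V/def2-TZVP//B3LYP-D3(BJ)/def2-SVP in the gas phase on the endo substituted carbon at carbon path. Its partner shows a 7.7 kcal/mol barrier in electronic energy above the separated molecules at ωB97M-V/def2-TZVP//B3LYP-D3(BJ)/def2-SVP in the gas phase on the endo substituted carbon at nitrogen path.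

What does the shape do where C2 ends up between C7 and C9? From the exo substituted carbon at carbon path to the endo substituted carbon at carbon path the barrier in electronic energy above the separated molecules at ωB97M-V/def2-TZVP//B3LYP-D3(BJ)/def2-SVP in the gas phase goes down by 1.5 kcal/mol, from 6.3 kcal/mol to 4.8 kcal/mol. The endo substituted carbon at carbon path is favoured over the exo substituted carbon at carbon path, of the paths computed.

And what does the orientation do within each shape? For the exo pair, the barrier in electronic energy above the separated molecules at ωB97M-V/def2-TZVP//B3LYP-D3(BJ)/def2-SVP in the gas phase on the exo substituted carbon at nitrogen path, 6.8 kcal/mol, and that on the exo substituted carbon at carbon path, 6.3 kcal/mol, are about the same. For the endo pair, the barrier in electronic energy above the separated molecules at ωB97M-V/def2-TZVP//B3LYP-D3(BJ)/def2-SVP in the gas phase on the endo substituted carbon at nitrogen path, 7.7 kcal/mol, is higher than that on the endo substituted carbon at carbon path, 4.8 kcal/mol. Over all four, the lowest barrier in electronic energy above the separated molecules at ωB97M-V/def2-TZVP//B3LYP-D3(BJ)/def2-SVP in the gas phase in the series is 4.8 kcal/mol, on the endo substituted carbon at carbon path. The four barriers span a range of 2.9 kcal/mol between the lowest and the highest value of the barrier in electronic energy above the separated molecules at ωB97M-V/def2-TZVP//B3LYP-D3(BJ)/def2-SVP in the gas phase in the series.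

Now the products of the two orientations, such as `CCC(=O)N1[C@@H](C(=O)OC)CCN1C` and `CCC(=O)N1C[C@H](C(=O)OC)CN1C`. The second is the mirror image of the product drawn earlier for its orientation, but each path gives both enantiomers. In rising order of the reaction energy in electronic energy between the separate, relaxed molecules of the two sides at ωB97M-V/def2-TZVP//B3LYP-D3(BJ)/def2-SVP in the gas phase: the endo substituted carbon at nitrogen path, -49.7 kcal/mol, and the exo substituted carbon at nitrogen path, -49.7 kcal/mol, and the endo substituted carbon at carbon path, -48.9 kcal/mol, and the exo substituted carbon at carbon path, -48.9 kcal/mol, about the same.

What sets the transition states apart? One question is how evenly the two new bonds grow on each path. In rising order of the synchronicity at the transition state: the endo substituted carbon at nitrogen path, 0.69, and the exo substituted carbon at nitrogen path, 0.69, about the same; the endo substituted carbon at carbon path, 0.82, and the exo substituted carbon at carbon path, 0.84, about the same.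

On the two paths with C2 bonded to nitrogen, which new bond has come further? C7-C9 is further along than N3-C2 at the transition state of the exo substituted carbon at nitrogen path, and C7-C9 is further along than N3-C2 at the transition state of the endo substituted carbon at nitrogen path.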